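What the forecaster could see were the structures, the bonds that change, the level of theory, the medium and the question; what it could not see was any number of the calculation. The reaction as drawn is `C[C@@H:4]1[CH:1]=[C:7](c2cccc([N+](=O)[O-])c2)[CH2:5][S:6]1(=O)=O>>C/[CH:4]=[CH:1]\[C:7](c1cccc([N+](=O)[O-])c1)=[CH2:5].O=[S:6]=O`.

As drawn, from left to right, this step is a cheletropic loss of sulfur dioxide from a 3-sulfolene to a diene.

The ring of the reactant has five atoms: S6 with its two oxygens, C4 with the methyl group at a stereocentre, C1 with its hydrogen, C7 with the meta-nitrophenyl group, and the methylene carbon C5. The ring double bond joins C1 and C7, and S6 is bonded to C4 and to C5. As drawn, C4-S6 and C5-S6 break in the same step. C4-C1 rises to a double bond, C7-C5 rises to a double bond, and C1-C7 drops to a single bond. The diene that remains runs from C4 through C1 and C7 to C5, with the methyl group on its C4 end and the aryl group on the inner carbon C7.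

The forecaster reasoned that the methyl group on C4 would weaken C4-S6, since partial radical or cationic character at that secondary carbon should be stabilized by the methyl group. The aryl group on C7 should conjugate with the forming diene and should offer some stabilization. The nitro group was expected to withdraw a little and to raise the barrier slightly against a plain phenyl group. The forecaster inferred a figure for the free-energy barrier from these three effects. The forecaster expected both carbon-sulfur bonds to be considerably elongated at the transition state, though short of full separation of the fragments. It reasoned that C4-S6 would be the more stretched of the two. The forecaster judged the transition state to be central, with only partial bond breaking at that point.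

The height of the climb comes next. For the energies of this step, barriers are counted from the minimum at the reactant end of the path; unless something else is named they are given in free energy (low modes after Grimme, 1 M), in the gas phase, at ωB97M-V/def2-TZVP//B3LYP-D3(BJ)/def2-SVP. The calculation gives a barrier of 35.2 kcal/mol in free energy (low modes after Grimme, 1 M) above the minimum at the reactant end of the path at ωB97M-V/def2-TZVP//B3LYP-D3(BJ)/def2-SVP in the gas phase. The blind forecast of 31.0 kcal/mol for the barrier in free energy (low modes after Grimme, 1 M) above the minimum at the reactant end of the path at ωB97M-V/def2-TZVP//B3LYP-D3(BJ)/def2-SVP in the gas phase was 4.2 kcal/mol too low.

The geometry of the saddle point is the next question, and the starting structure supplies the reference: the ring has C4-S6 at 1.86 Å at the reactant end of the path and C5-S6 at 1.83 Å. The optimised saddle point has C4-S6 at 2.50 Å at the transition state. The forecast of 2.45 Å for C4-S6 was 0.05 Å too short, which counts as a hit. For the other carbon-sulfur bond the same structure has C5-S6 at 2.18 Å. The forecast of 2.30 Å for C5-S6 was 0.12 Å too long, which counts as a hit. Side by side, C5-S6 at the transition state, 2.18 Å, is shorter than C4-S6, 2.50 Å. The saddle point has a single imaginary frequency of 309i cm-1. Of the stretching of the two breaking bonds in the imaginary mode, C4-S6 makes up 45%.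

How far have the bonds come? Here bond orders are Wiberg bond orders in the IAO basis and charges are IAO charges, at B3LYP-D3(BJ)/def2-SVP. The bond order of C5-S6 at the transition state, 0.42, is larger than that of C4-S6, 0.25. Along the carbon chain the saddle point has a C4-C1 bond order of 1.41 at the transition state, a C7-C5 bond order of 1.30 and a C1-C7 bond order of 1.44. On sulfur the calculation has a charge of 1.90 e on S6 at the reactant end of the path and a charge of 1.49 e on S6 at the transition state. The methylene carbon carries a charge of -0.45 e on C5 at the reactant end of the path and a charge of -0.35 e on C5 at the transition state. In terms of progress, C4-S6 stands at 69% of its change in bond order, and C5-S6 stands at 45% of its change in bond order. On average the two breaking bonds stand at 57% of their change in bond order. The blind forecast that the transition state would be central holds: the saddle point is central.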